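Take the bonds that have to be made and broken, by their atom labels, and read them off the reaction as drawn: `COC(=O)[C:1]1=[C:3](C(=O)N(C)C)[C@@H:6]2O[C@H:7]1[CH:2]=[CH:8]2>>COC(=O)[C:1]#[C:3]C(=O)N(C)C.o1[cH:6][cH:8][cH:2][cH:7]1`. As drawn, from left to right, this step is a retro-Diels-Alder loss of an alkyne from a 7-oxanorbornadiene to a furan.

Which bonds have to go? Two of them: C6-C3 and C7-C1 break. And which have to be made? No bond forms between atoms that were apart; what you get are four changes of order between neighbours that stay bonded.

Start with the reactant. You have a six-membered carbon ring, running C1, C3, C6, C8, C2, C7, and one oxygen atom bridges C6 and C7. The ring holds two carbon-carbon double bonds, C1-C3 and C8-C2. What sits on these atoms? C1 bears a methyl ester group and C3 a dimethylamide group, so neither end of C1-C3 has a hydrogen. C6, C7, C2 and C8 each bear one hydrogen.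

Where do the two breaking bonds lie? Each links a bridgehead to one end of the substituted double bond: C6 to C3, and C7 to C1. The unsubstituted double bond is attached to the same bridgeheads, C8 to C6 and C2 to C7.

What do you have once C6-C3 and C7-C1 are broken? Two molecules. C1 and C3 make up the alkyne: C1-C3 is now a triple bond, with the ester group on C1 and the amide group on C3. The other four carbons and the oxygen make up the furan, a five-membered ring: C6-C8 and C2-C7 rise to double bonds, C8-C2 drops to a single bond, and the oxygen stays bonded to C6 and C7.

B3LYP-D3(BJ)/def2-SVP, gas phase, for energies, geometries and harmonic frequencies alike; in this class one molecule passes through the saddle point, and both barriers count from the reactant at its lowest located minimum. Vibrations keep half a quantum each even at absolute zero: the zero-point energy; its change on the way to the saddle point goes into the barrier. In electronic energy 34.1 kcal/mol, with zero-point energy 31.5 kcal/mol: this reaction's correction comes to -2.6 kcal/mol. In the 196 reactions counted for this class the median correction is -2.9 kcal/mol, four in five from -3.4 kcal/mol to -2.3 kcal/mol. For a further reaction of the class: its electronic barrier less 2.9 kcal/mol, margin 0.6 kcal/mol: enough in at least four of five counted reactions. 34.1 kcal/mol less 2.9 kcal/mol leaves 31.2 kcal/mol; computed: 31.5 kcal/mol; the gap, 0.3 kcal/mol, lies inside the margin.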